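`CC(=O)[CH:8]=[N+:6]=[N-:9].Fc1ccccc1C[C:4]#[CH:3]`

Two bonds have to be made in this step, C8-C3 and N9-C4, and none of the drawn bonds has to be broken outright: `CC(=O)[CH:8]=[N+:6]=[N-:9].Fc1ccccc1C[C:4]#[CH:3]>>CC(=O)[C@@H:8]1[N:6]=[N:9][C:4](Cc2ccccc2F)=[CH:3]1`. The step drawn here, read from left to right, is a 1,3-dipolar cycloaddition of a diazo compound to an alkyne. In the diazo partner the chain runs C8, N6, N9, with N6 in the middle. C8 carries a hydrogen and the acetyl group, N6 bears the formal positive charge and N9 the formal negative charge. In the alkyne, C3 is the terminal carbon and bears a hydrogen, while C4 carries the methylene group that links it to the ortho-fluorinated benzene ring. C8-N6 drops to a single bond, and C3-C4 goes from a triple bond to a double bond. The drawn product holds a ring of five atoms, with N6 and N9 joined by a double bond, and C8 has become a stereocentre that carries the acetyl group. Both formal charges are gone from the drawing. What the drawing leaves open is how the energy and the distances run along the path.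

What follows is electronic energy at B3LYP-D3(BJ)/def2-SVP in the gas phase, with each barrier counted from the complex of the two partners, wherever nothing else is named. The charges are IAO charges and the bond orders are of Wiberg's kind, in the IAO basis. How far apart do C8 and C3, and N9 and C4, stand near the start of the stretch in which these bonds change? At 4% of the stretch of the path in which the bonds change, the electronic energy at B3LYP-D3(BJ)/def2-SVP in the gas phase is 13.2 kcal/mol above the complex of the two partners, with C8-C3 at 2.53 Å (bond order 0.07), N9-C4 at 2.55 Å (0.06). Where does the transition state lie on that stretch? The transition state is reached at 32% of the stretch of the path in which the bonds change. How high is that point? The calculation finds a barrier that comes to 21.5 kcal/mol above the complex of the two partners, in electronic energy at B3LYP-D3(BJ)/def2-SVP in the gas phase. Beside it stands a barrier that comes to 23.5 kcal/mol above the complex of the two partners, in electronic energy at ωB97M-V/def2-TZVP//B3LYP-D3(BJ)/def2-SVP in the gas phase. How far have the two forming bonds come at the transition state? Early or late is judged here by the bond orders: on average the two forming bonds have come 28% of their way at the transition state (early under 40%, late over 60%), which makes it early; the place on the way, in per cent of the stretch, is a second measure. At this transition state the reacting atoms form a ring of five atoms, and the carbonyl group on C8 is s-trans, with its oxygen on the side of its bond to C8 away from the double bond C8-N6. The path has a single stage.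

Where do C8-C3 and N9-C4 stand on the way down from the transition state? At 74% of the stretch of the path in which the bonds change, the electronic energy at B3LYP-D3(BJ)/def2-SVP in the gas phase is 9.6 kcal/mol below the complex of the two partners, with C8-C3 at 1.70 Å (bond order 0.88), N9-C4 at 1.86 Å (0.77). The point at 74% of that stretch is not the path's end: its energy stands 31.6 kcal/mol above the minimum at the product end of the path. The step comes with a -41.2 kcal/mol reaction energy between the minima at the two ends of the path, in electronic energy at B3LYP-D3(BJ)/def2-SVP in the gas phase.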